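`C[C:8]1=[C:9](c2cccc(C(F)(F)F)c2)[CH2:1][C:7](=O)[O:6][CH2:5]1>>C[C:8]([C:9](c1cccc(C(F)(F)F)c1)=[CH2:1])=[CH2:5].O=[C:7]=[O:6]`

`CC(=O)O[C:9]1=[C:8](C)[CH2:5][O:6][C:7](=O)[CH2:1]1>>CC(=O)O[C:9]([C:8](C)=[CH2:5])=[CH2:1].O=[C:7]=[O:6]`

The two reactions shown share their class: either one, taken from left to right as drawn, is a retro-hetero-Diels-Alder loss of carbon dioxide from a 3,6-dihydro-2-pyranone to a diene.

The two structures differ in one group, the one on C9: a 3-(trifluoromethyl)phenyl ring, bound through a ring carbon, in the 3-(trifluoromethyl)phenyl member, and an acetoxy group, bound through its single-bonded oxygen, in the acetoxy member. The left-hand side of each reaction is one molecule, a six-membered ring with one oxygen atom in it. The ring atoms, in order, are C1, C7, O6, C5, C8 and C9; C7 bears a carbonyl oxygen, C8 a methyl group, and C9-C8 is drawn as the ring's double bond. The right-hand side is two molecules, a diene and carbon dioxide. The same bonds change in both members. C1-C7 breaks and C5-O6 breaks, so the ring is open on the right-hand side. C1-C9 rises to a double bond, C8-C5 rises to a double bond, and O6-C7 rises to a double bond, which with the carbonyl oxygen on C7 makes carbon dioxide. C9-C8 drops to a single bond. The diene is thus the chain C1, C9, C8, C5, with methylene ends at C1 and C5. The varied group stands on an atom whose bonds change: on the left-hand side on C9 in the ring, next to C1 and C8, and on the right-hand side on C9 as an inner carbon of the diene, next to the methylene end C1.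

Only the medium changes; the reaction energies stay electronic and at B3LYP-D3(BJ)/def2-SVP; lower means more negative or less positive, and a lower member is named only where the two differ by more than 1.0 kcal/mol; one definition serves both members: right-hand side less left-hand side, taken between the separate, relaxed molecules of the two sides; the same structures, those optimised in the gas phase, are used in both media.

Taken in the gas phase, the reaction energy is 4.1 kcal/mol in the 3-(trifluoromethyl)phenyl member's case and 4.3 kcal/mol in the acetoxy member's; the two differ by 0.2 kcal/mol: too close to call.

In a conductor-like polarizable continuum model of acetonitrile the reaction energy of the 3-(trifluoromethyl)phenyl member is 8.5 kcal/mol and that of the acetoxy member 6.7 kcal/mol: a difference of 1.8 kcal/mol, and the acetoxy member lies lower.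

On paper, the acetoxy member's reaction forwards and the 3-(trifluoromethyl)phenyl member's backwards add up to an exchange, whose energy is the acetoxy member's reaction energy less the 3-(trifluoromethyl)phenyl member's.

The step from the gas phase to the conductor-like model of acetonitrile changes the reaction energy of the 3-(trifluoromethyl)phenyl member by +4.4 kcal/mol and that of the acetoxy member by +2.4 kcal/mol: the difference goes from +0.2 kcal/mol to -1.8 kcal/mol, a change of 2.0 kcal/mol.

From 247 reactions of this class 300 pairs were formed and counted: the median sizes are 3.2 kcal/mol for the shift of a reaction energy and 0.5 kcal/mol for the change of a difference; in eight pairs out of ten the change stays at 1.0 kcal/mol or less; ranking is possible in the gas phase for 215 pairs: in the conductor-like model of acetonitrile the ranking comes out the same in 198, opposite in 1, too close to call in 16; this pair is one of the pairs counted for the class.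

For a pair of the class that was not counted, the difference in the conductor-like model of acetonitrile can be put equal to the one in the gas phase, a rule that is off by 1.0 kcal/mol or less eight times out of ten; the lower member stays the lower in 198 of 215 pairs that can be ranked; for a single reaction energy the median shift is 3.2 kcal/mol: at least twice a difference's 0.5 kcal/mol; the 1.0 kcal/mol reflects how the differences scatter, not how accurate the continuum model is.

This pair: a change of 2.0 kcal/mol in the difference, outside the 1.0 kcal/mol that covers eight pairs in ten; in the gas phase no lower member can be named, while in the conductor-like model of acetonitrile the acetoxy member lies lower.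

How often such an estimate holds was counted on some computed cases of the class; for further cases it may hold less often.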